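`Cl[C:8]#[N+:6][O-:3].COC(=O)[C:5]1=[CH:4]CCCC1=O`

Five atoms make up the ring in which the bonds change: C8, N6 and O3 in one partner, C4 and C5 in the other. The reaction as drawn is `Cl[C:8]#[N+:6][O-:3].COC(=O)[C:5]1=[CH:4]CCCC1=O>>COC(=O)[C@@:5]12C(=O)CCC[C@@H:4]1[O:3][N:6]=[C:8]2Cl`. The step drawn here, read from left to right, is a 1,3-dipolar cycloaddition of a nitrile oxide to an alkene.

On the left sits `[O-:3][N+:6]#[C:8]Cl`, a small molecule: chlorine on C8, C8 triple-bonded to N6, and N6 bonded to O3. N6 carries the formal plus charge and O3 the formal minus charge. Its partner is `COC(=O)[C:5]1=[CH:4]CCCC1=O`, a six-membered ring with a ketone in it. In that molecule C5 and C4 are joined by the double bond. C5 carries the ester group and is bonded to the ketone carbon as well, while C4 carries one hydrogen.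

Reading across the arrow, two bonds form, C8-C5 and O3-C4. Each end of the small molecule goes to its own alkene carbon: C8 to C5 and O3 to C4. C5-C4 drops to a single bond. C8-N6 is drawn triple on the left and double on the right. The chlorine stays on C8, the ester group stays on C5, and C4 keeps its hydrogen. C5 ends up with four carbon neighbours. The ketone and the three methylene groups of the old ring are drawn alike on both sides.

What I want from the calculation is the place of the transition state, its height and the order in which the two new bonds form.

The bond orders are of Wiberg's kind, in the IAO basis and the charges are IAO charges. Here the level is B3LYP-D3(BJ)/def2-SVP in the gas phase, energies are told in electronic energy and a barrier is measured from the complex of the two partners, save where something else is named.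

Where does the transition state lie? 33% of the stretch of the path in which the bonds change lies before the transition state. How high is it? The calculation gives a barrier of 10.1 kcal/mol above the complex of the two partners, in electronic energy at B3LYP-D3(BJ)/def2-SVP in the gas phase. Beside that stands a barrier of 12.7 kcal/mol above the complex of the two partners, in electronic energy at ωB97M-V/def2-TZVP//B3LYP-D3(BJ)/def2-SVP in the gas phase.

How far have the two new bonds come at that point? Early or late is judged here by the bond orders: on average the two forming bonds have come 25% of their way at the transition state (early under 40%, late over 60%), which makes it early; the place on the way, in per cent of the stretch, is a second measure. The ester carbonyl on C5 is s-cis at the transition state: its oxygen lies on the same side of its bond to C5 as the double bond C5-C4.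

Moving on along the path, the atoms to watch are C8 with C5 and O3 with C4. At 49% of the stretch of the path in which the bonds change, the electronic energy at B3LYP-D3(BJ)/def2-SVP in the gas phase is 7.6 kcal/mol above the complex of the two partners, with C8-C5 at 2.14 Å (bond order 0.40), O3-C4 at 2.07 Å (0.41).

Do C8-C5 and O3-C4 change together or one after the other? Along the path O3-C4 and C8-C5 change together. C8-C5 reaches half of its change at 55% of the stretch of the path in which the bonds change, and O3-C4 reaches half of its change at 52% of that stretch.

Take C8-C5 and O3-C4 for one more look. At 99% of the stretch of the path in which the bonds change, the electronic energy at B3LYP-D3(BJ)/def2-SVP in the gas phase is 30.4 kcal/mol below the complex of the two partners, with C8-C5 at 1.61 Å (bond order 0.90), O3-C4 at 1.54 Å (0.85).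

The point at 99% of that stretch is not the path's end: its energy stands 9.4 kcal/mol above the minimum at the product end of the path. The step has a reaction energy that comes to -39.8 kcal/mol between the minima at the two ends of the path, in electronic energy at B3LYP-D3(BJ)/def2-SVP in the gas phase. For steps of this kind the more reliable ωB97M-V/def2-TZVP puts the reaction energy about 10 kcal/mol lower than B3LYP-D3(BJ)/def2-SVP does, which would make it about -50 kcal/mol for this step.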